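Look at the groups on the reacting atoms in this reaction: `CC(C)(C)[C@@H:10]1[CH2:6][C@H:3]2[CH:1]=[CH:5][C@@H:2]1[CH:9]=[CH:11]2>>CC(C)(C)[CH:10]=[CH2:6].[cH:3]1[cH:1][cH:5][cH:2][cH:9][cH:11]1`. What sits on C10? A tert-butyl group and one hydrogen, and C10 is tied to C6 and to the bridgehead C2. And C6? It is a methylene carbon with two hydrogens, tied to C10 and to the other bridgehead, C3. Each bridgehead carries one hydrogen and no substituent. The alkene carbons C1, C5, C9 and C11 each have one hydrogen as well. The tert-butyl group is the one substituent on the whole skeleton.

Now trace that skeleton. Three bridges of two carbons each join C2 to C3: C10 and C6 form the saturated bridge, C5 and C1 form one alkene bridge, and C9 and C11 form the other. Take any two bridges with the two bridgeheads and you count a six-membered ring.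

What has to happen to reach the products? Read the right side of the arrow. Two bonds break, C3-C6 and C2-C10: the saturated bridge leaves as a unit and carries the tert-butyl group away. C10-C6 rises to a double bond, which gives the alkene `C=CC(C)(C)C`. The six carbons that remain, C3, C1, C5, C2, C9 and C11, are the ring of benzene, `[cH:3]1[cH:1][cH:5][cH:2][cH:9][cH:11]1`. C3-C1, C3-C11, C5-C2 and C2-C9 are drawn single in the reactant and gain double-bond character, while C1-C5 and C9-C11 start as the two drawn double bonds and end as ring bonds of benzene. How high is the barrier to this fragmentation?

No structure was relaxed in a solvent: each number there rests on single points at the gas-phase geometries and is set against the gas phase; energies are electronic, at B3LYP-D3(BJ)/def2-SVP, the barrier counted from the minimum at the reactant end of the path; 0.5 kcal/mol or less counts as about the same. The calculation gives this step a barrier of 28.9 kcal/mol in the gas phase. The tert-butyl group stands on C10, one of the two carbons that part from the bridgeheads. In acetonitrile the conductor-like model lowers the barrier by 0.3 kcal/mol and SMD leaves it unchanged to the tenth of a kcal/mol: both count as about the same as in the gas phase. In toluene the conductor-like model lowers the barrier by 0.1 kcal/mol and SMD raises it by 0.1 kcal/mol: both count as about the same as in the gas phase. Acetonitrile and toluene leave the barrier about where the other does, 0.2 kcal/mol apart, both in the conductor-like model. The saddle point links the bicyclic reactant on one side with the alkene and benzene on the other. By charge is meant the IAO charge. The labelled atoms are the eight carbons of the bicyclic skeleton, C1, C2, C3, C5, C6, C9, C10 and C11, where C3-C6 and C2-C10 break and C10-C6, C3-C1, C3-C11, C5-C2, C2-C9, C1-C5 and C9-C11 change their bond order. At the transition state the labelled atoms bear about as much charge, signs aside, as at the reactant end of the path. Take 100 steps computed alike whose labelled atoms bear about as much charge, signs aside, at the transition state: acetonitrile in the conductor-like model lowers the barrier in 48 of them, leaves it about the same in 35 and raises it in 17; this step is among the 35 with about the same barrier; in SMD acetonitrile leaves this step's barrier about the same. With the geometries unchanged, a better level, ωB97M-V/def2-TZVP, gives this step a gas-phase barrier of 36.2 kcal/mol.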